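`c1nc(Oc2ccc(cc2F)F)cc(N2C[CH2:6][CH:3]([C:2]([N:5]3[CH2:4]c4ccccc4[CH2:1]3)=[O:7])CC2)n1`

A benzene ring carrying fluorine atoms is joined through an ether oxygen to a pyrimidine, and that pyrimidine also bears a piperidine, attached through the piperidine nitrogen. C3 of the piperidine carries the carbonyl carbon C2, and C2 is bonded to N5 of an isoindoline, in which the methylene groups C1 and C4 tie N5 to a fused benzene ring.

`c1nc(Oc2ccc(cc2F)F)cc(N2C[CH2:6][CH:3]([C:2]([N:5]3[CH2:4]c4ccccc4[CH2:1]3)=[O:7])CC2)n1`

The moving part is the bond C2-N5. What happens here is a rotation around the bond from carbon to nitrogen of a tertiary amide. Besides N5, the carbon C2 holds O7 and C3. Behind coordinates and energies stands OrbMol v2, which is a neural network potential. In the starting form C1 stands on the side of O7, and in the final form C4 does.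

The forecaster, given the structures, the kind of step and a remark on the starting form, and no number, began with the axis: C2-N5 was an amide bond with partial double character, as the lone pair on N5 delocalised into the carbonyl. A quarter turn would break that overlap, N5 would pyramidalise, and the bond would lengthen at the saddle point. C1 and C4 were the benzylic methylene groups of one fused ring, related by its local mirror symmetry, so swapping them across O7 should give an essentially identical structure, with only small relaxation of the distant piperidine and aryl ether parts separating the ends in energy. For the barrier, the forecaster started from a simple dialkyl amide in the gas phase and let the ring on nitrogen, which favoured planarity and good donation, add a little. The benzylic positions were judged to have little net effect. The branched carbon C3 crowded the methylene next to it in the planar form, and relief of that crowding on twisting took a little back, although the tied-back ring kept the clash modest. With no aryl group conjugating to the carbonyl, the forecaster settled on a figure just above that of the simple amide.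

The zero is the first minimum, in gas-phase electronic energy. The turn crosses a saddle point 16.5 kcal/mol above the start. The path began from a single starting conformer. The second minimum sits 6.4 kcal/mol above the first, which leaves 10.1 kcal/mol for the reverse step. The drawing makes C1 and C4 equivalent: the two ends differ only in how the rest is folded. On the end minus the start the forecaster said 0.0 kcal/mol, which is 6.4 kcal/mol too low. The guess of 16.5 kcal/mol for the barrier met the computed value. OrbMol v2 imitates ωB97M-V/def2-TZVPD.

The torsion O7-C2-N5-C4 runs from about 175° in the starting form to 64° at the top of the barrier and to about 0° in the final form. The torsion O7-C2-N5-C1 moves from about -5° in the starting form to -58° at the top of the barrier and to about -175° in the final form. At the top of the barrier C1 and C4 straddle the carbonyl plane and lean toward O7. At the top of the barrier C2-N5 comes to 1.44 Å; it is 1.36 Å in the starting form and 1.36 Å in the final form. The guess of 1.44 Å for the axis at the saddle point met the computed value. The angle sum at N5 is 360° in the starting form, about 335° at the top of the barrier and 360° in the final form. In the starting form C2-O7 is 1.23 Å, at the top of the barrier 1.20 Å, in the final form 1.22 Å. C2-C3 stands at 1.51 Å at the top of the barrier, against 1.54 Å in the starting form and 1.53 Å in the final form. In the starting form the dihedral angle O7-C2-C3-C6 is about -175°, at the top of the barrier -118°, in the final form about -50°. The group joined through C2-C3 turns as well. Only one of the two paths over the top was computed.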